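`OC/[CH:3]=[CH:7]/[CH:1]=[CH:8]/CCC[CH:4]=[CH2:9]`

Notes for later. C3 carries the hydroxymethyl group, and C8, at the other end of the diene, carries a chain of three methylene groups that runs to C4. C4 is the inner carbon of a vinyl group, and C9 is its terminal methylene. C1 and C7 are the two inner diene carbons and bear only hydrogen. The reaction as drawn: `OC/[CH:3]=[CH:7]/[CH:1]=[CH:8]/CCC[CH:4]=[CH2:9]>>OC[C@@H:3]1[CH2:9][C@@H:4]2CCC[C@@H:8]2[CH:1]=[CH:7]1`. As drawn, from left to right, this step is an intramolecular Diels-Alder reaction.

Reading the drawing, two bonds form, C8-C4 and C3-C9. C1-C7 rises to a double bond, while C8-C1, C7-C3 and C4-C9 each drop to a single bond. The product has a five-membered ring fused to a six-membered ring.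

The forecaster reasoned that a plain terminal alkene and a hydroxymethyl group, mistakenly taken as remote though it sits on the reacting carbon C3, would leave no strong electronic bias between the two forming bonds. The forecaster argued that the three-carbon chain would pull C8 and C4 close, so C8-C4 should change before C3-C9. The forecaster expected a single stage with no intermediate. The forecaster pictured a central transition state with both bonds partly formed. The forecaster judged that the tether would help the barrier by gathering the reacting ends, while closing a five-membered ring would hurt it.

Now the path itself. Unless something else is named, an energy here is an electronic energy at B3LYP-D3(BJ)/def2-SVP in the gas phase and a barrier is counted from the minimum at the reactant end of the path. By bond order is meant the Wiberg bond order in the IAO basis.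

Where does the transition state lie? The transition state comes at 46% of the stretch of the path in which the bonds change. The atoms to watch are C8, C4, C3 and C9. Once 46% of the stretch of the path in which the bonds change lies behind, the electronic energy at B3LYP-D3(BJ)/def2-SVP in the gas phase has come to 18.7 kcal/mol above the minimum at the reactant end of the path; C8-C4 measures 2.29 Å (bond order 0.33), C3-C9 measures 2.20 Å (0.39). As for its place on the path, the blind forecast that the transition state would be central does not hold: early or late is judged here by the bond orders: on average the two forming bonds have come 36% of their way at the transition state (early under 40%, late over 60%), which makes it early; the place on the way, in per cent of the stretch, is a second measure.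

How high is the barrier? The climb comes out as a 23.7 kcal/mol barrier above the minimum at the reactant end of the path, in electronic energy at ωB97M-V/def2-TZVP//B3LYP-D3(BJ)/def2-SVP in the gas phase. Next to it stands an 18.7 kcal/mol barrier above the minimum at the reactant end of the path, in electronic energy at B3LYP-D3(BJ)/def2-SVP in the gas phase. The blind forecast of 25.0 kcal/mol for the barrier in electronic energy above the minimum at the reactant end of the path at B3LYP-D3(BJ)/def2-SVP in the gas phase lies 6.3 kcal/mol over the calculated value.

Do C8-C4 and C3-C9 change together or one after the other? C8-C4 has made half of its change by 56% of the stretch of the path in which the bonds change, and C3-C9 has made half of its change by 52% of that stretch. The blind forecast that C8-C4 would change before C3-C9 along the path has the numbers leaning against it: they put C3-C9 ahead, though not by enough on every measure for a firm call.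

Back to the distances C8-C4 and C3-C9. Once 74% of the stretch of the path in which the bonds change lies behind, the electronic energy at B3LYP-D3(BJ)/def2-SVP in the gas phase has come to 3.1 kcal/mol above the minimum at the reactant end of the path; C8-C4 measures 1.99 Å (bond order 0.75), C3-C9 measures 1.88 Å (0.81). The path goes on beyond the point at 74% of that stretch: the energy there is still 39.5 kcal/mol above the minimum at the product end of the path. The calculation gives a reaction energy of -36.4 kcal/mol between the minima at the two ends of the path, in electronic energy at B3LYP-D3(BJ)/def2-SVP in the gas phase. The blind forecast that the path would run in one stage holds: the path runs in one stage.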